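`C/[CH:1]=[N+:5](/C)[O-:2].CO/[CH:8]=[CH:9]/C`

Notes to self on this step, starting with the groups. On the dipole side, C1 carries a methyl group and a hydrogen, and N5 carries a methyl group besides O2. N5 has the positive formal charge and O2 the negative one. On the alkene side, C8 carries a methoxy group and C9 carries a methyl group. The reaction as drawn is `C/[CH:1]=[N+:5](/C)[O-:2].CO/[CH:8]=[CH:9]/C>>CO[C@H:8]1[O:2][N:5](C)[C@H:1](C)[C@@H:9]1C`. The step drawn here, read from left to right, is a 1,3-dipolar cycloaddition of a nitrone to an alkene.

Now read the two sides against each other. C1-C9 forms and O2-C8 forms. C1-N5 drops to a single bond, and C9-C8 drops to a single bond. The product has a ring of five atoms: C8, O2, N5, C1 and C9. In that ring the methoxy carbon is bonded to the ring oxygen, and the two methyl-bearing carbons C1 and C9 are bonded to each other.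

The saddle point and the minima on both sides were optimised at B3LYP-D3(BJ)/def2-SVP. This saddle point is exo, and its reacting atoms form a ring of five atoms. Every other level here is a single point on those same structures. How high is the barrier at each level? What reaction energy does each level give? And which way, and by how much, does each barrier differ from the one at the level that found the structures?

Energies are given in electronic energy at B3LYP-D3(BJ)/def2-SVP in the gas phase and a barrier is counted from the separated molecules, unless something else is named. Starting from the level that found the structures, the calculation gives a 10.9 kcal/mol barrier at B3LYP-D3(BJ)/def2-SVP in the gas phase, in electronic energy, above the separated molecules. The first single point yields a 19.9 kcal/mol barrier at B3LYP/def2-SVP//B3LYP-D3(BJ)/def2-SVP in the gas phase, in electronic energy, above the separated molecules. Next come the two levels that share a functional and differ in basis set, and the first of that pair yields a 13.1 kcal/mol barrier at M06-2X/6-31G(d)//B3LYP-D3(BJ)/def2-SVP in the gas phase, in electronic energy, above the separated molecules. The second of the pair yields a 16.2 kcal/mol barrier at M06-2X/6-311+G(d,p)//B3LYP-D3(BJ)/def2-SVP in the gas phase, in electronic energy, above the separated molecules. The last single point yields a 16.3 kcal/mol barrier at PBE0-D3(BJ)/def2-TZVP//B3LYP-D3(BJ)/def2-SVP in the gas phase, in electronic energy, above the separated molecules.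

Now the reaction energies, with the levels in the same order. The step starts with a -32.5 kcal/mol reaction energy at B3LYP-D3(BJ)/def2-SVP in the gas phase, in electronic energy, between the separate, relaxed molecules of the two sides. Next in line stands a -25.0 kcal/mol reaction energy at B3LYP/def2-SVP//B3LYP-D3(BJ)/def2-SVP in the gas phase, in electronic energy, between the separate, relaxed molecules of the two sides. The pair of levels then has a -42.9 kcal/mol reaction energy at M06-2X/6-31G(d)//B3LYP-D3(BJ)/def2-SVP in the gas phase, in electronic energy, between the separate, relaxed molecules of the two sides. Its second member has a -37.0 kcal/mol reaction energy at M06-2X/6-311+G(d,p)//B3LYP-D3(BJ)/def2-SVP in the gas phase, in electronic energy, between the separate, relaxed molecules of the two sides. The list closes with a -33.2 kcal/mol reaction energy at PBE0-D3(BJ)/def2-TZVP//B3LYP-D3(BJ)/def2-SVP in the gas phase, in electronic energy, between the separate, relaxed molecules of the two sides.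

Back to the barrier of this one saddle point, for the shifts, level by level. For the first single point, with B3LYP-D3(BJ)/def2-SVP as the reference, B3LYP/def2-SVP//B3LYP-D3(BJ)/def2-SVP gives a barrier, counted from the separated molecules, that is 9.0 kcal/mol higher, in electronic energy in the gas phase. Moving on to the pair, with B3LYP-D3(BJ)/def2-SVP as the reference, M06-2X/6-31G(d)//B3LYP-D3(BJ)/def2-SVP gives a barrier, counted from the separated molecules, that is 2.2 kcal/mol higher, in electronic energy in the gas phase. For its second member, with B3LYP-D3(BJ)/def2-SVP as the reference, M06-2X/6-311+G(d,p)//B3LYP-D3(BJ)/def2-SVP gives a barrier, counted from the separated molecules, that is 5.3 kcal/mol higher, in electronic energy in the gas phase. And for the last single point, with B3LYP-D3(BJ)/def2-SVP as the reference, PBE0-D3(BJ)/def2-TZVP//B3LYP-D3(BJ)/def2-SVP gives a barrier, counted from the separated molecules, that is 5.4 kcal/mol higher, in electronic energy in the gas phase. Endo and exo go by the alkene's methyl group here, and not by its ether group.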